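Notes to self, on this step: `[c:6]1([CH:1]OC(CNC(=O)c2ccccc2)=O)ccc(cc1)F.c1(S(=O)(=O)[CH:7]=[CH2:4])ccccc1>>c1c(F)cc[c:6]([C@H:1](OC(CNC(c2ccccc2)=O)=O)[CH2:4][CH:7]S(=O)(c2ccccc2)=O)c1`.

The forecaster's first thought was that the radical at C1 would be stabilised by the fluorophenyl ring and the acyloxy oxygen. The drawing shows an addition of a carbon radical to an alkene with an acceptor group. In the product C1 and C4 are bonded, C4-C7 falls to a single bond, and C7 bears the sulfonyl group and one hydrogen.

The forecaster reasoned that delocalisation into the ring through C6 would be partly given up at the transition state. It expected that loss to raise the barrier compared with a simple alkyl radical. It judged the oxygen lone pair to make the radical somewhat electron-rich. The sulfonyl group should make the alkene electron-poor, so polar charge transfer should help stabilise the transition state.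

The forecaster expected only moderate exothermicity, because benzylic delocalisation would be lost and the sulfonyl group should offer the product radical little stabilisation. It inferred an early transition state with a long forming bond. The forecaster assumed that a stabilised radical would reach a slightly shorter separation than a highly reactive one.

The forecaster pictured the two partners in the gas phase as bound to each other by ring stacking, dipole attraction and contacts involving the amide and the sulfonyl oxygens. Some of those contacts should survive at the transition state, but the associated partners should be somewhat better bound. That would add a little to the barrier, the forecaster concluded.

Now the calculation. The neural network potential OrbMol v2 yielded both energies and geometries. The zero is the complex of both partners, with gas-phase electronic energy.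

This step has a 10.8 kcal/mol barrier. The blind forecast of 10.0 kcal/mol for the barrier was 0.8 kcal/mol too low. It also carries a -10.7 kcal/mol reaction energy, from one end of the path to the other. The barrier counts from one conformer and arrangement of the partners, and a lower one is not ruled out.

On to the geometry. Side by side, the alkene bond shows a C4-C7 length of 1.32 Å at the path's start, C4-C7 measuring 1.36 Å at the transition state and C4-C7 measuring 1.48 Å at the product end. The bond from the radical carbon into the ring shows C1-C6 of length 1.40 Å at the start of the path, C1-C6 measuring 1.45 Å at the saddle and C1-C6 measuring 1.51 Å at the product end. For the new bond, the calculation shows a C1-C4 distance of 1.54 Å at the path's end and C1-C4 measuring 2.15 Å at the saddle. The forecast of 2.29 Å for C1-C4 came out 0.14 Å too long. The potential was fitted to ωB97M-V/def2-TZVPD. A hydrogen bond that is not drawn joins a hydrogen on nitrogen of the substrate to a sulfonyl oxygen of the phenyl vinyl sulfone at the start.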